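`C/[N:8]=[N+:1](\C)[N-:9]c1ccccc1F.Br[C:4]#[CH:7]>>C[N:8]1[N:1](C)[N:9](c2ccccc2F)[C:4](Br)=[CH:7]1`

`C/[N:8]=[N+:1](\C)[N-:9]C(=O)C(F)(F)F.Br[C:4]#[CH:7]>>C[N:8]1[N:1](C)[N:9](C(=O)C(F)(F)F)[C:4](Br)=[CH:7]1`

Each of the two reactions drawn here, read from left to right, is a 1,3-dipolar cycloaddition of an azimine to an alkyne.

In the 2-fluorophenyl member and the trifluoroacetyl member alike, the alkyne is bromoacetylene, with bromine on C4 and hydrogen on C7, and these two carbons are joined by a triple bond. The azimine in each member is a chain of three nitrogens, N8, N1 and N9. N8 and N1 each carry a methyl group and are joined by a double bond; N1 bears the formal positive charge and N9 the formal negative charge. In both members two bonds form: N8-C7 at one end of the chain and N9-C4 at the other. No bond breaks as drawn. N8-N1 drops to a single bond, and C7-C4 drops to a double bond. The one group that is changed is the substituent on N9, and it stands directly on an atom that gains a bond. In the 2-fluorophenyl member, N9 carries a benzene ring with fluorine on the ring carbon next to the one attached to N9. In the trifluoroacetyl member, N9 carries a carbonyl group whose carbon also bears a trifluoromethyl group. Each product is a neutral five-membered ring made up of N8, N1, N9, C4 and C7, and every substituent stays on the atom that carried it in the reactants.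

Each structure is the one optimised at B3LYP-D3(BJ)/def2-SVP, whatever the level of its energy; the zero of both barriers is the separated molecules; gaps of 1.0 kcal/mol or less are left uncalled; the numbers compared are electronic energies in the gas phase.

For the 2-fluorophenyl member the barrier at B3LYP/def2-SVP is 19.2 kcal/mol, for the trifluoroacetyl member it is 16.5 kcal/mol, a gap of 2.7 kcal/mol with the trifluoroacetyl member as the lower.

The 2-fluorophenyl member's barrier stands at 10.2 kcal/mol and the trifluoroacetyl member's at 7.8 kcal/mol at B3LYP-D3(BJ)/def2-SVP; between the two lies a gap of 2.4 kcal/mol, the trifluoroacetyl member being the lower.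

The barriers move by -9.0 kcal/mol for the 2-fluorophenyl member and by -8.7 kcal/mol for the trifluoroacetyl member between B3LYP/def2-SVP and B3LYP-D3(BJ)/def2-SVP; with its sign, as the trifluoroacetyl member's barrier less the 2-fluorophenyl member's, the gap reads -2.7 kcal/mol and then -2.4 kcal/mol: a move of 0.3 kcal/mol.

With 354 pairs of 297 reactions of this class counted, the same change of level moves a barrier by 8.6 kcal/mol in the median and a pair's gap by 0.4 kcal/mol, sizes without sign; eight of ten gaps move by 0.8 kcal/mol or less; of the 214 pairs whose gap is called at B3LYP/def2-SVP, the order at B3LYP-D3(BJ)/def2-SVP is the same in 196, the reverse in 2 and too close to call in 16; the class's count takes in this pair too.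

For a further pair of this class, carry the gap over from B3LYP/def2-SVP to B3LYP-D3(BJ)/def2-SVP unchanged and allow 0.8 kcal/mol, which covers eight cases of ten; a single barrier is another matter: its median move, 8.6 kcal/mol, is at least twice the gap's, 0.4 kcal/mol; these numbers are on the change of level alone, not on how true either level is.

The gap of this pair moves by 0.3 kcal/mol, which lies within the 0.8 kcal/mol that covers eight cases of ten; the trifluoroacetyl member has the lower barrier at B3LYP/def2-SVP and at B3LYP-D3(BJ)/def2-SVP alike: the order holds.

How often such an estimate holds was counted on some computed cases of the class; for further cases it may hold less often.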